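`N#C[C:8]1=[CH:2]CC[CH:4]=[CH:3]1.O=[N+]([O-])[CH:9]=[CH2:7]`

Six carbons make up the ring in which everything happens at the saddle point: C2, C8, C3 and C4 from the cyclic diene `N#CC1=CCCC=C1`, and C7 and C9 from nitroethene, `C=C[N+](=O)[O-]`. With labels the step reads `N#C[C:8]1=[CH:2]CC[CH:4]=[CH:3]1.O=[N+]([O-])[CH:9]=[CH2:7]>>N#C[C:8]1=[CH:3][C@@H:4]2CC[C@H:2]1[CH2:7][C@@H:9]2[N+](=O)[O-]`. The cyano group stands on C8, one of the inner carbons of the diene unit, and the nitro group stands on C9. The unsubstituted methylene end of the alkene is C7.

Reading the drawn structures, two new bonds are made: C2-C7 forms and C4-C9 forms. Within the diene, C2-C8 drops to a single bond and C3-C4 drops to a single bond, while C8-C3 rises to a double bond. In the alkene, C7-C9 drops to a single bond. The product `N#C[C:8]1=[CH:3][C@@H:4]2CC[C@H:2]1[CH2:7][C@@H:9]2[N+](=O)[O-]` is a bicycle in which the two saturated carbons of the old ring bridge C2 and C4. The approach located in the calculation is the endo one.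

For somebody planning a synthesis, the number of interest is the height of the barrier, and a barrier always belongs to some level of theory. A word on conventions comes before any energy: barriers are counted from the separated molecules; unless something else is named they are given in electronic energy, in the gas phase, at B3LYP-D3(BJ)/def2-SVP. The saddle point and the minima on both sides were optimised at that level, and each other level is a single point on those same structures. How far does the barrier of this one step differ when the level is changed? What does a change of basis set alone do, and what does each of the other three levels do?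

The shifts are told in order, starting with the same method in the other basis set: set against B3LYP-D3(BJ)/def2-SVP, B3LYP-D3(BJ)/def2-TZVP//B3LYP-D3(BJ)/def2-SVP raises the barrier, counted from the separated molecules, by 4.6 kcal/mol, both in electronic energy in the gas phase. Next in line, set against B3LYP-D3(BJ)/def2-SVP, M06-2X/def2-TZVP//B3LYP-D3(BJ)/def2-SVP raises the barrier, counted from the separated molecules, by 6.8 kcal/mol, both in electronic energy in the gas phase. For the third, set against B3LYP-D3(BJ)/def2-SVP, ωB97M-V/def2-TZVP//B3LYP-D3(BJ)/def2-SVP raises the barrier, counted from the separated molecules, by 7.9 kcal/mol, both in electronic energy in the gas phase. For the fourth, set against B3LYP-D3(BJ)/def2-SVP, ωB97X-D/6-311+G(d,p)//B3LYP-D3(BJ)/def2-SVP raises the barrier, counted from the separated molecules, by 7.3 kcal/mol, both in electronic energy in the gas phase.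

Now the barriers themselves, in the same order of levels: on the geometries optimised at B3LYP-D3(BJ)/def2-SVP, the saddle point's and those of the minima on both sides, the barrier in electronic energy above the separated molecules in the gas phase comes to 7.9 kcal/mol at B3LYP-D3(BJ)/def2-SVP, 12.4 kcal/mol at B3LYP-D3(BJ)/def2-TZVP, 14.7 kcal/mol at M06-2X/def2-TZVP, 15.8 kcal/mol at ωB97M-V/def2-TZVP and 15.1 kcal/mol at ωB97X-D/6-311+G(d,p).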